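`COc1cccc(CC[S@@H+:7][SiH2-:3])c1>>COc1cccc(CC[S:7][SiH3:3])c1`

`FC(F)(F)CC[S@H+:7][SiH2-:3]>>FC(F)(F)CC[S:7][SiH3:3]`

One class holds both reactions shown: taken from left to right as drawn, either one is a shift of a hydrogen from sulfur to silicon in the Lewis adduct of a silylene with a single thiol molecule, the second half of the insertion into the S-H bond, computed in the gas phase.

One group is changed between the two structures: the 3-methoxyphenyl member bears a 3-methoxyphenyl group at the end of its carbon chain, and the trifluoromethyl member bears a trifluoromethyl group there. On the left-hand side of each reaction stands the adduct, with formal charges on two neighbouring atoms: S7 is positive and carries H7, the chain and Si3, while Si3 is negative and carries two hydrogens of its own. On the right-hand side stands a neutral molecule in which S7 is bonded to the chain and to Si3 alone, and Si3 carries the former H7 as its third hydrogen. In both reactions the right-hand side has the Si3-H7 bond, which the left-hand side lacks, and the S7-H7 bond is gone. The changed group stands on neither S7 nor Si3, nor on an atom next to one of them. Two methylene carbons lie between it and S7 on either side of each reaction. In the 3-methoxyphenyl member a ring carbon is bonded to the chain, with the methoxy group meta to that ring carbon; in the trifluoromethyl member the carbon bearing three fluorines takes that position.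

Lower means further towards the negative; at 1.0 kcal/mol or less apart, two reaction energies are too close to call; the reaction energies compared are electronic ones, for the gas phase; right-hand side less left-hand side, taken between the reactant and the product, each at its lowest located minimum: that is either member's reaction energy; at neither level is a structure relaxed again: reactants and products stand as optimised at B3LYP-D3(BJ)/def2-SVP. The reaction energies at B3LYP/def2-SVP are -41.7 kcal/mol (the 3-methoxyphenyl member) and -44.6 kcal/mol (the trifluoromethyl member): a difference of 2.9 kcal/mol, and the trifluoromethyl member lies lower. At B3LYP-D3(BJ)/def2-SVP the 3-methoxyphenyl member shows a reaction energy of -43.9 kcal/mol, the trifluoromethyl member one of -43.8 kcal/mol: a difference of 0.1 kcal/mol, too close to call. The difference, the trifluoromethyl member's reaction energy less the 3-methoxyphenyl member's, is itself a reaction energy: that of a formal exchange, the trifluoromethyl member's reaction run forwards and the 3-methoxyphenyl member's run backwards. The shifts from B3LYP/def2-SVP to B3LYP-D3(BJ)/def2-SVP are -2.2 kcal/mol (the 3-methoxyphenyl member) and +0.8 kcal/mol (the trifluoromethyl member); the difference was -2.9 kcal/mol and becomes +0.1 kcal/mol: a change of 3.0 kcal/mol. From 117 reactions of this class 123 pairs were formed and counted: 1.1 kcal/mol is the median size of a difference's change, 0.8 kcal/mol that of a reaction energy's shift; in eight pairs out of ten the change is 2.2 kcal/mol or less; a lower member can be named at B3LYP/def2-SVP in 53 pairs: at B3LYP-D3(BJ)/def2-SVP the same member is lower in 26, the other in 5, and the call is too close in 22; this pair is one of the pairs counted for the class. If a pair is a new one of this class, the difference at B3LYP/def2-SVP is kept as the estimate at B3LYP-D3(BJ)/def2-SVP, with 2.2 kcal/mol either way covering eight cases out of ten; in 26 of the 53 ranked pairs the lower member stays the same; here the difference is no steadier than a single reaction energy, whose median shift is 0.8 kcal/mol against 1.1 kcal/mol; the accuracy of either level is not what these counts test. In this pair the difference changes by 3.0 kcal/mol, outside the rule's 2.2 kcal/mol; and a ranking is possible at B3LYP/def2-SVP (the trifluoromethyl member lower) but not at B3LYP-D3(BJ)/def2-SVP.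

How often such an estimate holds was counted on some computed cases of the class; for further cases it may hold less often.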